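Which bonds change when this nitrile oxide meets this bromoquinone, and what barrier does the step carry?

As drawn in `CC[C:7]#[N+:5][O-:9].O=C1C=CC(=O)[CH:8]=[C:2]1Br>>CC[C:7]1=[N:5][O:9][C@:2]2(Br)C(=O)C=CC(=O)[C@H:8]12`, an ethyl group sits on C7, and C7 is triply bonded to N5, which bears a formal positive charge and is bonded to O9, which bears a formal negative charge. The three atoms C7, N5 and O9 thus stand in a row, with carbon at one end and oxygen at the other. In the six-membered ring of the quinone, C2 carries the bromine and C8 carries a hydrogen, and a double bond joins the two. Each of them stands next to a ring carbonyl group, C2 beside one and C8 beside the other. The other ring double bond, with a hydrogen on each of its carbons, bears no label and stays as drawn in the product.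

Which end of the row goes to which carbon? The product answers that: C7 is bonded to C8, and O9 is bonded to C2. So C7-C8 and O9-C2 are the two new bonds. C7-N5 drops to a double bond, and the formal charges on N5 and O9 are gone. C8-C2 drops to a single bond, and it is now the fusion bond between the six-membered ring and a new five-membered ring made up of C7, N5, O9, C2 and C8. The bromine stays on C2, the hydrogen stays on C8, the ethyl group stays on C7, and both ring carbonyl groups survive. The step passes through one saddle point, at which the five reacting atoms form a ring.

No structure was relaxed in a solvent: each number there rests on single points at the gas-phase geometries and is set against the gas phase; energies are electronic, at B3LYP-D3(BJ)/def2-SVP, the barrier counted from the complex of the two partners; 0.5 kcal/mol or less counts as about the same. For this step the calculation finds a barrier of 14.2 kcal/mol in the gas phase. In the conductor-like model acetonitrile leaves the barrier unchanged to the tenth of a kcal/mol and toluene leaves it unchanged to the tenth of a kcal/mol: both count as about the same as in the gas phase. In SMD acetonitrile raises the barrier by 0.1 kcal/mol and toluene raises it by 0.3 kcal/mol: both count as about the same as in the gas phase. The conductor-like model and SMD lie within 0.5 kcal/mol of each other in the barrier, for each solvent. By charge is meant the IAO charge. The labelled atoms are C7, N5 and O9 of the nitrile oxide and C2 and C8 of the quinone ring: C7-C8 and O9-C2 form, C7-N5 drops to a double bond, C8-C2 drops to a single bond, and N5-O9 is drawn as a single bond on both sides. Signs aside, the labelled atoms bear about as much charge at the transition state as at the reactant end of the path. In every 100 steps computed alike whose labelled atoms bear about as much charge, signs aside, at the transition state, acetonitrile in the conductor-like model lowers the barrier in 47, raises it in 18 and leaves it about the same in 35: this step belongs to the 35 with about the same barrier; in SMD acetonitrile leaves this step's barrier about the same.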